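`O=[C:9]1[CH2:6][C@H:3](c2ccncc2)[O:5]1`

The bonds to name are C6-C9 and C3-O5 in `O=[C:9]1[CH2:6][C@H:3](c2ccncc2)[O:5]1>>O=[C:9]=[O:5].c1cc([CH:3]=[CH2:6])ccn1`. The step drawn here, read from left to right, is a loss of carbon dioxide from a beta-lactone ([2+2] cycloreversion to an alkene). The reactant `O=[C:9]1[CH2:6][C@H:3](c2ccncc2)[O:5]1` is one molecule with a four-membered ring of three carbons and one oxygen. C9 is the carbonyl carbon, with its exocyclic oxygen attached by a double bond and with single bonds to O5 and C6. C6 is a methylene carbon with two hydrogens. C3 bears one hydrogen and a pyridine ring, joined through the ring carbon para to the pyridine nitrogen, and it is the reactant's stereocentre, drawn with one defined configuration. O5 is the ring oxygen, single-bonded to C3 and C9. C6-C9 breaks. C3-O5 breaks. The product side joins no new pair of atoms. C6-C3 rises to a double bond, the vinyl group of `[CH2:6]=[CH:3]c1ccncc1`, with C6 as its methylene end and C3 as the carbon attached to the pyridine ring. O5-C9 rises to a double bond, and C9 then has two double bonds to oxygen in `O=C=O`, carbon dioxide. The stereocentre at C3 is gone on the product side. The comparison is of electronic energies in the gas phase; each reaction energy is taken between the separate, relaxed molecules of the two sides; only the level of the energy changes: the geometries are those of B3LYP-D3(BJ)/def2-SVP. For this step the calculation gives a reaction energy of -11.8 kcal/mol at M06-2X/def2-TZVP and of -10.2 kcal/mol at ωB97M-V/def2-TZVP: the reaction energy shifts by +1.6 kcal/mol. Within the class, over 172 counted steps, the median shift is +1.9 kcal/mol, with eight of ten between +1.2 kcal/mol and +2.3 kcal/mol; among those counted, this step lies inside that span. For a further step of this class, the estimate of the reaction energy at ωB97M-V/def2-TZVP is the value at M06-2X/def2-TZVP plus 1.9 kcal/mol, allowing 0.7 kcal/mol, as far as that span reaches from the median; what the margin covers is the shift's spread among the counted steps, not the error of either level. This step by the rule: -11.8 kcal/mol plus 1.9 kcal/mol comes to -9.9 kcal/mol, against -10.2 kcal/mol at ωB97M-V/def2-TZVP, a gap of 0.3 kcal/mol, inside the margin.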